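Read the two partners as drawn. The diene is `CCS/[CH:6]=[CH:2]/[CH:8]=[CH2:5]`. An ethylthio group is attached to C6 at one end of the four-carbon chain, C2 and C8 stand in the middle, and C5 is a bare methylene end. The other partner is `C[N:7]=[O:9]`, a nitroso unit with a methyl group on N7 and nothing further on O9.

Two new bonds have to form, one from each end of the diene, and a ring of six atoms closes. The fork lies in which end goes where. On the meta paths C5-N7 forms and C6-O9 forms, giving `CCS[C@@H:6]1[CH:2]=[CH:8][CH2:5][N:7](C)[O:9]1`, with sulfur and oxygen on the same carbon. On the ortho paths C6-N7 forms and C5-O9 forms, with sulfur and nitrogen on the same carbon; the endo path gives `CCS[C@@H:6]1[CH:2]=[CH:8][CH2:5][O:9][N:7]1C` and the exo path gives `CCS[C@H:6]1[CH:2]=[CH:8][CH2:5][O:9][N:7]1C`. These are mirror images, and each ortho path gives both. In every case N7-O9, C2-C6 and C5-C8 drop to single bonds and C2-C8 rises to a double bond. Each pairing of ends comes as an endo path and an exo path, four paths in all.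

The forecaster reasoned that the ethylthio group on C6 would be a strong donor into the diene. It expected that the carbon-oxygen bond would run ahead of the carbon-nitrogen bond and leave the diene carbon at the nitrogen end short of electrons. The forecaster thought that the sulfur lone pair on the ortho paths would help exactly there, at C6. On the meta paths that carbon would be the bare C5, out of reach of the sulfur. The forecaster judged that both ortho paths should lie below both meta paths. For endo against exo, the forecaster reasoned that the nitrogen lone pair over the diene would give mild help (a mistake, as a lone pair there is repelled by the diene's π electrons) while the methyl would only get in the way. It expected that exo would come below endo in each pair, and that the choice of ends would outweigh this effect.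

Barriers are counted from the separated molecules; unless something else is named they are given in electronic energy, in the gas phase, at ωB97M-V/def2-TZVP//B3LYP-D3(BJ)/def2-SVP. On the ranking of the four paths, the blind forecast that the barriers would rise in the order the exo ortho path, the endo ortho path, the exo meta path and the endo meta path does not hold: in rising order of the barrier in electronic energy above the separated molecules at ωB97M-V/def2-TZVP//B3LYP-D3(BJ)/def2-SVP in the gas phase: the endo meta path, 11.3 kcal/mol; the endo ortho path, 12.8 kcal/mol; the exo meta path, 18.9 kcal/mol; the exo ortho path, 20.6 kcal/mol.

What about the products? The calculation gives the exo meta path a reaction energy on the exo meta path of -35.4 kcal/mol in electronic energy between the separate, relaxed molecules of the two sides at ωB97M-V/def2-TZVP//B3LYP-D3(BJ)/def2-SVP in the gas phase. The endo ortho path ends with a reaction energy on the endo ortho path of -34.4 kcal/mol in electronic energy between the separate, relaxed molecules of the two sides at ωB97M-V/def2-TZVP//B3LYP-D3(BJ)/def2-SVP in the gas phase.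

Now the two endo paths, one from each pairing of ends, side by side: the barrier in electronic energy above the separated molecules at ωB97M-V/def2-TZVP//B3LYP-D3(BJ)/def2-SVP in the gas phase of the endo ortho path lies 1.5 kcal/mol above that of the endo meta path. The endo meta path is favoured over the endo ortho path, of the paths computed. Within the meta pair, the barrier in electronic energy above the separated molecules at ωB97M-V/def2-TZVP//B3LYP-D3(BJ)/def2-SVP in the gas phase of the endo meta path lies 7.6 kcal/mol below that of the exo meta path. The whole series spans a range of 9.3 kcal/mol between the lowest and the highest value of the barrier in electronic energy above the separated molecules at ωB97M-V/def2-TZVP//B3LYP-D3(BJ)/def2-SVP in the gas phase in the series. Beside these, the calculation also holds a barrier on the endo meta path of 0.6 kcal/mol in electronic energy above the separated molecules at B3LYP-D3(BJ)/def2-SVP in the gas phase. For the endo ortho path the matching entry is a barrier on the endo ortho path of 3.1 kcal/mol in electronic energy above the separated molecules at B3LYP-D3(BJ)/def2-SVP in the gas phase.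

What do the transition states look like? By bond order is meant the Wiberg bond order in the IAO basis, by charge the IAO charge, at B3LYP-D3(BJ)/def2-SVP. Each path has two new bonds to follow. On the meta paths the bare end C5 goes to nitrogen. C5-N7 stands at 49% of its change in bond order at the transition state of the exo meta path, and C6-O9 stands at 23% of its change in bond order. At the transition state of the exo meta path, C6-O9 is less advanced than C5-N7, and the transition state of the exo meta path is early. The endo partner of that path has the same two bonds to follow. C5-N7 stands at 43% of its change in bond order at the transition state of the endo meta path, and C6-O9 stands at 12% of its change in bond order. At the transition state of the endo meta path, C5-N7 is further along than C6-O9, and the transition state of the endo meta path is early.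

On the ortho paths nitrogen goes to C6, the carbon with the ethylthio group, and oxygen goes to C5. C6-N7 stands at 46% of its change in bond order at the transition state of the endo ortho path, and C5-O9 stands at 17% of its change in bond order. At the transition state of the endo ortho path, C6-N7 is further along than C5-O9, and the transition state of the endo ortho path is early. Then comes the exo ortho path. C6-N7 stands at 44% of its change in bond order at the transition state of the exo ortho path, and C5-O9 stands at 38% of its change in bond order. The transition state of the exo ortho path is central. By these bond orders, the forecaster's guess that the carbon-oxygen bond would run ahead of the carbon-nitrogen bond does not hold on any of the paths.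

Now the nitrogen of the nitroso unit, N7, which carries the methyl group on all four paths. In rising order of the charge on N7 at the transition state: the exo ortho path, 0.00 e; the exo meta path, 0.04 e; the endo meta path, 0.09 e, and the endo ortho path, 0.09 e, about the same. Does the charge on N7 at the transition state go along with the barrier here?

Among the four paths, in every pair that differs in both, the lower barrier in electronic energy above the separated molecules at ωB97M-V/def2-TZVP//B3LYP-D3(BJ)/def2-SVP in the gas phase goes with the more positive charge on N7 at the transition state; in one further pair the barrier differs though that charge does not.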